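The one bond that has to break in `CC(C)[C@H:8]1[CH:6]=[CH:5][S:7]1>>CC(C)/[CH:8]=[CH:6]/[CH:5]=[S:7]` is S7-C8, and no pair of atoms unbonded in the reactant becomes bonded in the product. The step drawn here, read from left to right, is a four-electron ring opening of a 2H-thiete. The reactant as drawn holds a ring of four atoms, S7, C5, C6 and C8, with its carbon-carbon double bond between C5 and C6. Comparing the two sides of the drawing, C5-C6 drops to a single bond, C6-C8 rises to a double bond, and S7-C5 rises to a double bond. The product is an open chain that ends at S7. Among the ring atoms, C8 alone carries a group other than hydrogen: the isopropyl group stands on it, directly at one end of the breaking bond, with S7 at the other end. C8 is also a stereocentre in the drawing, and the product has none.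

How far apart are S7 and C8 at the transition state? The stretch runs from S7-C8 measuring 1.89 Å at the reactant end of the path to S7-C8 measuring 2.48 Å at the transition state. The charges are IAO charges and the bond orders are of Wiberg's kind, in the IAO basis, at B3LYP-D3(BJ)/def2-SVP. How much of the way has the breaking bond gone by that point? S7-C8 has covered 48% of the way to its product bond order at the transition state, with an S7-C8 bond order of 0.57. This is a central transition state. What has happened along the rest of the ring? Around it stand an S7-C5 bond order of 1.37 at the transition state, a C6-C8 bond order of 1.29 and a C5-C6 bond order of 1.59.

Which end of the breaking bond takes up electron density as it stretches? The path begins with S7 with a charge of 0.08 e at the reactant end of the path and C8 with a charge of -0.13 e. Next come S7 with a charge of -0.10 e at the transition state and C8 with a charge of 0.00 e.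

Is there an intermediate on the way from the ring to the chain? The path runs in one stage. How high is the climb, then? The setting, unless another is named: electronic energy, M06-2X/def2-TZVP//B3LYP-D3(BJ)/def2-SVP, the gas phase, with a barrier measured from the reactant at its lowest located minimum. The calculation gives a barrier of 27.2 kcal/mol at M06-2X/def2-TZVP//B3LYP-D3(BJ)/def2-SVP in the gas phase, in electronic energy, above the reactant at its lowest located minimum. And where does the path finish? The step ends with a -5.5 kcal/mol reaction energy at M06-2X/def2-TZVP//B3LYP-D3(BJ)/def2-SVP in the gas phase, in electronic energy, between the reactant and the product, each at its lowest located minimum.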